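Fluoro member: `FC(F)(F)[C:1]1=[N:6][C@H:4](F)[CH2:3]1>>FC(F)(F)[C:1](=[CH2:3])/[N:6]=[CH:4]\F`

Methoxy member: `CO[C@@H:4]1[CH2:3][C:1](C(F)(F)F)=[N:6]1>>CO/[CH:4]=[N:6]\[C:1](C(F)(F)F)=[CH2:3]`

Taken from left to right as drawn, the one reaction is a four-electron ring opening of a 1-azetine and so is the other.

The single change between the two structures: C4 carries a fluorine in the fluoro member and a methoxy group in the methoxy member. Left-hand side of both reactions: a four-membered ring of C1, N6, C4 and C3, with a double bond between C1 and N6, the trifluoromethyl group on C1, a methylene at C3, and on C4 a hydrogen plus the varied group. Right-hand side of both: an open chain running C3, C1, N6, C4, with a terminal methylene at C3 and, at the other end, C4 bearing its hydrogen and the varied group. Bond changes, the same for both members: C3-C4 breaks and the ring is gone. C3-C1 rises to a double bond, N6-C4 rises to a double bond, and C1-N6 drops to a single bond. The varied group sits directly on C4, an atom whose bonds change, on both sides. On the left, C4 is one end of the bond that breaks; on the right, it is the chain end, double-bonded to N6. In the fluoro member the fluorine itself is bonded to C4. In the methoxy member the oxygen is bonded to C4, and the methyl carbon on that oxygen stands two bonds away from C4.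

What is compared throughout is the electronic reaction energy at B3LYP-D3(BJ)/def2-SVP; the same structures, those optimised in the gas phase, are used in both media; for both members the reaction energy is taken between the reactant and the product, each at its lowest located minimum, right-hand side less left-hand side; a difference of 1.0 kcal/mol or less is too close to call; above that, the lower reaction energy is the more negative or less positive one.

The reaction energies in the gas phase are -13.1 kcal/mol (the fluoro member) and -15.2 kcal/mol (the methoxy member), so that the methoxy member lies 2.1 kcal/mol lower.

In a conductor-like polarizable continuum model of acetonitrile the fluoro member shows a reaction energy of -11.7 kcal/mol, the methoxy member one of -14.4 kcal/mol: the methoxy member is lower in reaction energy by 2.7 kcal/mol.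

On paper, the methoxy member's reaction forwards and the fluoro member's backwards add up to an exchange, whose energy is the methoxy member's reaction energy less the fluoro member's.

The step from the gas phase to the conductor-like model of acetonitrile changes the reaction energy of the fluoro member by +1.4 kcal/mol and that of the methoxy member by +0.8 kcal/mol; the difference between the two changes by 0.6 kcal/mol, from -2.1 kcal/mol to -2.7 kcal/mol.

Within the class (313 counted pairs from 264 reactions), one reaction energy shifts by 0.9 kcal/mol and a pair's difference by 0.4 kcal/mol (median sizes); in eight pairs out of ten the difference changes by 0.8 kcal/mol at most; a lower member is named in the gas phase in 232 pairs; in the conductor-like model of acetonitrile that member stays lower in 218, gives way in none, and the call is too close in 14; this pair is part of that count.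

For a pair of the class that was not counted, estimate the difference in the conductor-like model of acetonitrile by the one in the gas phase; eight times out of ten the two lie within 0.8 kcal/mol; the lower member stays the lower in 218 of 232 pairs that can be ranked; single reaction energies are shifted at least twice as much, 0.9 kcal/mol against 0.4 kcal/mol in the median; the accuracy of the continuum model is not what these counts test.

For this pair the rule is off by 0.6 kcal/mol, a miss within the 0.8 kcal/mol that covers eight pairs in ten; the ranking is the same both times: the methoxy member lies lower in the gas phase and in the conductor-like model of acetonitrile.

How often such an estimate holds was counted on some computed cases of the class; for further cases it may hold less often.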